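`c1c(C([O:2][C@H:5]2[CH2:10][O:7][C@H:3]([CH2:8]O)[C@H:9]([C@@H:11]2[OH:1])[OH:6])=O)cc(c(c1O)O)O`

A benzoate ester with hydroxyls on its aromatic ring hangs from C5 through O2, a hydroxymethyl arm C8 hangs from C3, and hydroxyls O6 and O1 sit on C9 and C11, with O1 carrying its hydrogen H1. Here is the drawing: `c1c(C([O:2][C@H:5]2[CH2:10][O:7][C@H:3]([CH2:8]O)[C@H:9]([C@@H:11]2[OH:1])[OH:6])=O)cc(c(c1O)O)O`. No bond forms or breaks, and start and end share this drawing. The moving part is the ring itself, C5-C10-O7-C3-C9-C11, closed by the bond C11-C5. C10 is the bare methylene and O7 the ring oxygen, while C3, C9, C11 and C5 each carry a group. The motion is a tetrahydropyran ring moving out of its chair. In the chair, O2 on C5 is equatorial, C8 on C3 is equatorial, O6 on C9 is equatorial and O1 on C11 is equatorial. The neural network potential OrbMol v2 yielded both geometries and energies.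

The forecaster began by judging that leaving this chair would cost more than it does in the bare ring, with every ring substituent already equatorial and no axial clash to relieve, only torsional strain to pay. It gave O7 and C10 a little credit, as those positions carry fewer substituents and the flexing can gather there. It then pictured the hydroxyls on C9 and C11 and the ester oxygen O2 as a chain of weak hydrogen bonds across neighbouring positions, a chain that distortion would stretch for a small added penalty at the barrier. In the twist-boat it thought some of that would come back, with C8 and O6 or O1 finding new contacts, perhaps with the ester carbonyl. The aromatic ester it treated as a remote passenger that stays pseudo-equatorial and swings freely. It saw no electronic help from O7 toward the twist form at either neighbouring carbon. It settled on a barrier above the plain ring's and an end point well up from the start, with hydrogen-bond reorganisation paying back part of the usual strain.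

Time to check all that against the calculation. The potential was trained to match ωB97M-V with def2-TZVPD. A chair stands at the start and a boat-like form at the end. Gas-phase electronic energy is meant, counted from the starting minimum. The path tops out at a saddle point 7.5 kcal/mol above the start. The barrier comes from one starting conformer. The forecast of 11.5 kcal/mol for the barrier lay 4.0 kcal/mol too high. Next I look at the end of the step. The second minimum sits 3.7 kcal/mol above the first. That leaves a return barrier of 3.8 kcal/mol. On the end minus the start the forecaster gave 6.5 kcal/mol, which is 2.8 kcal/mol too high. Now the ring bookkeeping for my notes. The ring's puckering amplitude is 0.59 Å in the chair, 0.59 Å in the transition state and 0.74 Å in the boat-like form. The group joined through C11-O1 turns as well. The opposite chair lies beyond this step and was not calculated.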